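The forecaster could see the structures, the bonds that change and what was asked: a barrier, two bond lengths and the look of the transition state. It could see no number from the calculation. The reaction as drawn is `COC[C@H:7]([C:4]#[CH:5])[O:8][S:3]C>>COC[CH:7]=[C:4]=[CH:5][S@:3](C)=[O:8]`.

What can be read off the drawing? On the left, C7 carries a methoxymethyl group, a hydrogen, the alkyne through C4, and the oxygen O8. O8 is bonded to the sulfur S3, and S3 carries a methyl group. The alkyne ends at C5, which bears a hydrogen. On the right, C7, C4 and C5 make a chain of cumulated double bonds, and C5 is bonded to S3. O8 now stands on S3 alone. So the C5-S3 bond forms and the C7-O8 bond breaks. C4-C7 rises to a double bond, and O8-S3 gains double-bond character. The triple bond C5-C4 is drawn as a double bond on the right. At the transition state the reacting atoms form a ring of five atoms. The step drawn here, read from left to right, is a [2,3]-sigmatropic rearrangement of a propargylic sulfenate to an allenyl sulfoxide.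

Where should the saddle point lie on the way from left to right? The forecaster reasoned that the step should be strongly exergonic. It expected the driving force to come from the sulfur-oxygen bond becoming a sulfoxide double bond. The transition state would then lie on the reactant side, and the forecaster judged it early.

What lengths should the two changing bonds have there? The forecaster expected C5-S3 to be still long at that point. It expected C7-O8 to have stretched only moderately from its normal length.

How high should the barrier be? The forecaster reasoned that propargylic sulfenates should be labile near ambient temperature. It inferred from that lability what the free energy of activation should be. The forecaster expected the methoxymethyl group on C7 to leave the barrier nearly unchanged, and it expected the methyl on sulfur to play no part.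

What connects the two ends in the calculation? The path has a single stage.

How far apart do C5 and S3 stand? The computed structures have C5-S3 at 1.86 Å at the product end of the path and C5-S3 at 2.18 Å at the transition state. The forecast of 2.35 Å for C5-S3 came out 0.17 Å too long.

And the carbon-oxygen bond on the other side of the ring? The optimised geometry has C7-O8 at 1.43 Å at the reactant end of the path and C7-O8 at 1.78 Å at the transition state. The forecast of 1.95 Å for C7-O8 came out 0.17 Å too long.

The look of the saddle point comes next. Bond orders are Wiberg bond orders in the IAO basis and charges are IAO charges, at B3LYP-D3(BJ)/def2-SVP. The calculation finds a bond order of 0.49 for C5-S3 at the transition state and a bond order of 0.54 for C7-O8. Around the ring stand a bond order of 1.32 for C4-C7, a bond order of 1.08 for O8-S3 and a bond order of 2.31 for C5-C4. C5-S3 stands at 62% of its change in bond order, and C7-O8 stands at 43% of its change in bond order. The two forming and breaking bonds have made 52% of their change in bond order on average. The blind forecast that the transition state would be early does not hold: this is a central transition state. At the transition state, C7-O8 is less advanced than C5-S3.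

What happens to the charges on the way up? The sulfur S3 has 0.33 e on S3 at the reactant end of the path and 0.72 e on S3 at the transition state. Its oxygen partner has -0.50 e on O8 at the reactant end of the path and -0.64 e on O8 at the transition state. At the carbon ends of the ring, the terminal atom has -0.21 e on C5 at the reactant end of the path and -0.26 e on C5 at the transition state, and the other has 0.07 e on C7 at the reactant end of the path and 0.01 e on C7 at the transition state.

What does the step yield, and what does it cost? Unless something else is named, barriers are counted from the reactant at its lowest located minimum and given in free energy (low modes after Grimme, 1 atm), in the gas phase, at ωB97M-V/def2-TZVP//B3LYP-D3(BJ)/def2-SVP. Across the whole step, the calculation arrives at a reaction energy that comes to -3.5 kcal/mol between the reactant and the product, each at its lowest located minimum, in free energy (low modes after Grimme, 1 atm) at ωB97M-V/def2-TZVP//B3LYP-D3(BJ)/def2-SVP in the gas phase.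

Does a continuum medium around the molecule change the climb? Going from the gas phase to a conductor-like polarizable continuum model of acetonitrile at B3LYP-D3(BJ)/def2-SVP, in electronic energy, moves the barrier, counted from the reactant at its lowest located minimum, by 0.6 kcal/mol: the two values count as about the same. Going from the gas phase to a conductor-like polarizable continuum model of toluene at B3LYP-D3(BJ)/def2-SVP, in electronic energy, moves the barrier, counted from the reactant at its lowest located minimum, by 0.3 kcal/mol: the two values count as about the same.

And the height of the barrier itself? With the saddle point and the minima on both sides kept as optimised at B3LYP-D3(BJ)/def2-SVP, the barrier in free energy (low modes after Grimme, 1 atm) above the reactant at its lowest located minimum in the gas phase comes to 19.5 kcal/mol at B3LYP-D3(BJ)/def2-SVP, 24.9 kcal/mol at M06-2X/6-31G(d), 23.4 kcal/mol at ωB97X-D/6-311+G(d,p), 19.8 kcal/mol at ωB97X-D/def2-TZVP and 20.1 kcal/mol at ωB97M-V/def2-TZVP. The blind forecast of 16.0 kcal/mol for the barrier in free energy (low modes after Grimme, 1 atm) above the reactant at its lowest located minimum at ωB97M-V/def2-TZVP//B3LYP-D3(BJ)/def2-SVP in the gas phase came out 4.1 kcal/mol too low.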